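What barrier, what lengths for the two forming bonds and what kind of transition state belong to the step `c1ccc([C:9]#[N+:3][S-:5])cc1.C[C:8]#[C:6]C1OCCO1>>C[c:8]1[c:9](-c2ccccc2)[n:3][s:5][c:6]1C1OCCO1`?

The forecaster reasoned at first sight that the sulfur-bearing molecule would be a high-energy, weakly bound dipole. It expected the ring in the product to make the step strongly exothermic, and it concluded that the climb should be easy.

As drawn, from left to right, this step is a 1,3-dipolar cycloaddition of a nitrile sulfide to an alkyne. Partner A is `[S-:5][N+:3]#[C:9]c1ccccc1`, which bears N3, S5 and C9, and partner B is `C[C:8]#[C:6]C1OCCO1`, which bears C6 and C8. In partner A, C9 carries the phenyl ring and is triply bonded to N3, and N3 is bonded to S5, which ends the chain. In partner B, C8 carries the methyl group, C6 carries the dioxolane ring, and a triple bond joins the two. Two bonds form, C9-C8 and S5-C6. The product is a five-membered ring with nitrogen and sulfur side by side, and it bears the phenyl, methyl and dioxolane groups on its three carbons. The phenyl and dioxolane rings stay as drawn. C8-C6, drawn triple in partner B, becomes a bond of the new ring, and C9-N3 becomes a ring bond as well.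

The forecaster argued that C9 would be the more electrophilic end of the dipole and, probably mistakenly, that the methyl group would make C8 richer in electrons, whereas a methyl group usually enriches the far alkyne carbon, here C6. It thought that the pairing of C9 and C8 would give a short, stiff bond at the saddle point. The forecaster assumed that the dioxolane group on C6 would withdraw electron density and, probably mistakenly, that this would make C6 a good acceptor for the soft sulfur end, whereas such a group usually makes the far carbon, here C8, the better acceptor. It reasoned that S5-C6 would stay long at the saddle point because sulfur would be large and its lone pairs diffuse. The forecaster judged that the carbon-carbon bond should be the shorter of the two forming bonds. The forecaster reasoned that a strongly exothermic step with an easy climb should have a transition state resembling the reactants. It expected the new bonds to be only partly developed and the old triple bond to be stretched only slightly. The forecaster concluded that the transition state would be early.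

Of the calculation's results, the energies come first, and energies are given in electronic energy at ωB97M-V/def2-TZVP//B3LYP-D3(BJ)/def2-SVP in the gas phase and a barrier is counted from the separated molecules, unless something else is named. The calculation locates a saddle point with a single imaginary frequency of 327i cm-1. Along the route from the separated partners to the product, the path runs in one stage. For the step as a whole, the calculation arrives at a reaction energy that comes to -85.8 kcal/mol in electronic energy between the separate, relaxed molecules of the two sides at ωB97M-V/def2-TZVP//B3LYP-D3(BJ)/def2-SVP in the gas phase.

The question of the climb starts with the cost of reshaping each partner for the saddle point. On that cost, the electronic distortion energy of partner A at B3LYP-D3(BJ)/def2-SVP in the gas phase, 13.1 kcal/mol, is larger than that of partner B, 10.5 kcal/mol. The 13.1 kcal/mol of electronic energy to distort partner A, the 10.5 kcal/mol of electronic energy to distort partner B and the electronic interaction energy of -16.0 kcal/mol between them add up to the barrier of 7.6 kcal/mol in electronic energy above the separated molecules at B3LYP-D3(BJ)/def2-SVP in the gas phase. The climb asked about in the question comes out as a barrier that comes to 11.5 kcal/mol in electronic energy above the separated molecules at ωB97M-V/def2-TZVP//B3LYP-D3(BJ)/def2-SVP in the gas phase. The blind forecast of 13.0 kcal/mol for the barrier in electronic energy above the separated molecules at ωB97M-V/def2-TZVP//B3LYP-D3(BJ)/def2-SVP in the gas phase lies 1.5 kcal/mol over the calculated value and counts as a hit.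

The frontier orbitals of the separate partners belong here too. Partner A has the HOMO of partner A at -5.7 eV at B3LYP-D3(BJ)/def2-SVP and the LUMO of partner A at -1.9 eV at B3LYP-D3(BJ)/def2-SVP. Partner B has the HOMO of partner B at -7.0 eV at B3LYP-D3(BJ)/def2-SVP and the LUMO of partner B at 0.9 eV at B3LYP-D3(BJ)/def2-SVP. Among these orbitals, the gap from the HOMO of partner B to the LUMO of partner A at B3LYP-D3(BJ)/def2-SVP, 5.0 eV, is smaller than the gap from the HOMO of partner A to the LUMO of partner B at B3LYP-D3(BJ)/def2-SVP, 6.6 eV.

The geometry of the saddle point is the next question, and the forming bonds are the place to look. The optimised structure has C9-C8 measuring 2.43 Å at the transition state. The forecast of 2.25 Å for C9-C8 is 0.18 Å shorter than the calculated value. On the sulfur side, the same structure has S5-C6 measuring 2.60 Å. The forecast of 2.55 Å for S5-C6 is 0.05 Å shorter than the calculated value and counts as a hit. For comparison, the finished ring has C9-C8 measuring 1.45 Å at the product end of the path and S5-C6 measuring 1.73 Å.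

The last question is how far the reaction has travelled at the saddle point. By bond order is meant the Wiberg bond order in the IAO basis, by charge the IAO charge, at B3LYP-D3(BJ)/def2-SVP. The forming bonds show a bond order of 0.19 for C9-C8 at the transition state and a bond order of 0.23 for S5-C6. The bonds already in place show a bond order of 2.19 for C9-N3 and a bond order of 2.54 for C8-C6. Between the partners, partner A has given up 0.07 e of charge at the transition state, and partner B has taken up 0.07 e of charge at the transition state. Counted over the whole path, C9-C8 stands at 16% of its change in bond order at the transition state, and S5-C6 stands at 20% of its change in bond order. On average the two forming bonds stand at 18% of their change in bond order. The blind forecast that the transition state would be early holds: the transition state is early.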